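What do the drawn structures alone say? In `CN[C:2]#[N:1]` the cyano carbon C2 carries a methylamino group and is triply bonded to the terminal nitrogen N1. In `C/[CH:5]=[C:6](/C)[NH2:7]` the alkene carbon C5 bears a methyl group and a hydrogen; its neighbour C6 bears a methyl group and the amino nitrogen N7, which holds H7.

Which bonds have to change to reach `[H]/[N:7]=[C:6](\C)[CH:5](C)/[C:2](NC)=[N:1]\[H]`? C2-C5 forms and N1-H7 forms, while N7-H7 breaks. C6-C5 drops to a single bond. C6-N7 rises to a double bond. The triple bond C2-N1 is drawn as a double bond in the product. Count the atoms involved: N1, C2, C5, C6, N7 and H7. At the saddle point the reacting atoms form a ring of six atoms.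

How high is that saddle point? Before any figure can mean something, one has to know what kind of figure it is. The convention is this: unless something else is named, an energy here is an electronic energy at B3LYP-D3(BJ)/def2-SVP in the gas phase, and a barrier is counted from the separated molecules. The geometries of the saddle point and of the minima on both sides were optimised at B3LYP-D3(BJ)/def2-SVP, and there the calculation finds a 12.0 kcal/mol barrier in electronic energy above the separated molecules at B3LYP-D3(BJ)/def2-SVP in the gas phase.

How does the answer read when the question is put again, with the geometries kept as they are? A sceptic asks this of each name in turn. The step then has an 18.5 kcal/mol barrier in electronic energy above the separated molecules at B3LYP/def2-SVP//B3LYP-D3(BJ)/def2-SVP in the gas phase. As for the difference, in electronic energy in the gas phase, the change from B3LYP-D3(BJ)/def2-SVP to B3LYP/def2-SVP//B3LYP-D3(BJ)/def2-SVP raises the barrier, counted from the separated molecules, by 6.5 kcal/mol.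

What of the next name? Computed there, the step has a 20.4 kcal/mol barrier in electronic energy above the separated molecules at M06-2X/def2-TZVP//B3LYP-D3(BJ)/def2-SVP in the gas phase. As a shift, in electronic energy in the gas phase, the change from B3LYP-D3(BJ)/def2-SVP to M06-2X/def2-TZVP//B3LYP-D3(BJ)/def2-SVP raises the barrier, counted from the separated molecules, by 8.4 kcal/mol.

One name is still to be asked. It yields a 20.0 kcal/mol barrier in electronic energy above the separated molecules at ωB97M-V/def2-TZVP//B3LYP-D3(BJ)/def2-SVP in the gas phase. For the shift, in electronic energy in the gas phase, the change from B3LYP-D3(BJ)/def2-SVP to ωB97M-V/def2-TZVP//B3LYP-D3(BJ)/def2-SVP raises the barrier, counted from the separated molecules, by 8.0 kcal/mol.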